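On seeing the structures, the forecaster thought of a five-membered ring ketone with its carbonyl carbon between two methylene carbons. The step as drawn is `CCC(=O)[C:2]1=[C:6](c2ccccc2)[CH2:3][C:9](=[O:7])[CH2:1]1>>CCC(=O)[C:2]([C:6](c1ccccc1)=[CH2:3])=[CH2:1].[C-:9]#[O+:7]`. The step drawn here, read from left to right, is a cheletropic loss of carbon monoxide from a cyclic ketone to a diene.

What can be read off before any calculation? The ring holds C1, C2, C6, C3 and C9. C6 bears the phenyl group and C2 bears the propanoyl group. Two bonds break, C3-C9 and C1-C9, and C9 leaves with O7 as carbon monoxide. In the drawn product C3-C6 rises to a double bond, C2-C1 rises to a double bond, and C6-C2 drops to a single bond.

What would such a step cost, and what would its transition state look like? The forecaster reasoned that both ring bonds to C9 would break in one event. It expected a single transition state with both bonds stretched past a normal single bond and neither yet severed. The forecaster argued that the phenyl and propanoyl groups would end up conjugated with the new diene, and that this should pull the barrier down somewhat. Opening the ring was thought to help as well. The forecaster judged that breaking two carbon-carbon bonds in one step would remain the main cost. It reasoned that the inequivalent methylene carbons would give a slightly unsymmetrical transition state. The forecaster thought the acyl group on C2 would help C1 carry developing radical or allylic character, and it expected C1-C9 to be the longer of the two bonds. With both bonds stretched and the diene only partly formed, the forecaster concluded that the transition state would be central.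

The first thing to establish is the height of the climb. For the energies, barriers are counted from the minimum at the reactant end of the path; unless something else is named they are given in electronic energy, in the gas phase, at ωB97M-V/def2-TZVP//B3LYP-D3(BJ)/def2-SVP. For this ring the calculation gives a 55.1 kcal/mol barrier in electronic energy above the minimum at the reactant end of the path at ωB97M-V/def2-TZVP//B3LYP-D3(BJ)/def2-SVP in the gas phase. The blind forecast of 47.0 kcal/mol for the barrier in electronic energy above the minimum at the reactant end of the path at ωB97M-V/def2-TZVP//B3LYP-D3(BJ)/def2-SVP in the gas phase lies 8.1 kcal/mol under the calculated value.

How do the two ends of the path compare? The same path carries a reaction energy of 24.7 kcal/mol in electronic energy between the minima at the two ends of the path at ωB97M-V/def2-TZVP//B3LYP-D3(BJ)/def2-SVP in the gas phase. Is there anything on the way between them? The path runs in one stage.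

Next come the two breaking bonds, one at a time. The reactant carries a C3-C9 distance of 1.53 Å at the reactant end of the path and a C1-C9 distance of 1.53 Å. The optimised saddle structure has a C3-C9 distance of 2.18 Å at the transition state. The forecast of 2.12 Å for C3-C9 is 0.06 Å shorter than the calculated value and counts as a hit. For the other bond the same structure has a C1-C9 distance of 2.09 Å. On this second distance, the forecast of 2.20 Å for C1-C9 is 0.11 Å longer than the calculated value and counts as a hit.

Distances alone leave open how much bonding remains, and that needs a further measure. Here charges are IAO charges and bond orders are Wiberg bond orders in the IAO basis, at B3LYP-D3(BJ)/def2-SVP. The two breaking bonds appear as C3-C9 with a bond order of 0.36 at the transition state and C1-C9 with a bond order of 0.42. The carbon chain of the coming diene shows C3-C6 with a bond order of 1.43, C2-C1 with a bond order of 1.38 and C6-C2 with a bond order of 1.31. The departing carbonyl group has C9-O7 with a bond order of 2.28.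

What happens to the atom that leaves? The calculation assigns C9 with a charge of 0.39 e at the reactant end of the path and then C9 with a charge of 0.22 e at the transition state.

How far along the way do these bond orders place the saddle point? C3-C9 has covered 63% of the way to its product bond order, and C1-C9 has covered 57% of the way to its product bond order. On average the two breaking bonds stand at 60% of their change in bond order. The two bonds share a synchronicity of 0.95 at the transition state. The blind forecast that the transition state would be central holds: the transition state is central.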